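`C[C:2](=[CH2:7])[C:8](F)=[CH2:1].c1coc(C[CH:3]=[O:9])c1`

The ring in which the bonds change has six atoms at the saddle point, C7, C2, C8, C1, O9 and C3, and the reaction as drawn shows where each of them comes from: `C[C:2](=[CH2:7])[C:8](F)=[CH2:1].c1coc(C[CH:3]=[O:9])c1>>C[C:2]1=[C:8](F)[CH2:1][O:9][C@H:3](Cc2ccco2)[CH2:7]1`. The step drawn here, read from left to right, is a hetero-Diels-Alder reaction of a diene with a heterodienophile.

The diene `[CH2:7]=[C:2](C)[C:8](=[CH2:1])F` has C7 and C1 as its two methylene ends, with the methyl group on C2 and the fluorine on C8. The heterodienophile `[O:9]=[CH:3]Cc1ccco1` brings its aldehyde group, C3 and O9, and a methylene link joins C3 to a furan ring. Two bonds must form, C7-C3 and C1-O9. In the drawn product `C[C:2]1=[C:8](F)[CH2:1][O:9][C@H:3](Cc2ccco2)[CH2:7]1`, C2-C8 rises to a double bond, while C7-C2, C8-C1 and C3-O9 each drop to a single bond. The shape of this transition state is exo.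

Where do the structures of this step come from? The saddle point and the minima on both sides were optimised at B3LYP-D3(BJ)/def2-SVP, and every other level here is a single point on those structures. Two questions stay open. How high is the barrier at each level, and what reaction energy stands beside it? How far does each barrier lie from the value at the level of the optimisation?

The level of the optimisation comes first. The level is B3LYP-D3(BJ)/def2-SVP in the gas phase, the energies are given in electronic energy and a barrier is counted from the separated molecules, unless something else is named. For this step the calculation gives a barrier that comes to 20.4 kcal/mol above the separated molecules, in electronic energy at B3LYP-D3(BJ)/def2-SVP in the gas phase. Between the two sides of the drawn reaction lies a reaction energy that comes to -28.0 kcal/mol between the separate, relaxed molecules of the two sides, in electronic energy at B3LYP-D3(BJ)/def2-SVP in the gas phase.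

What belongs to the saddle point at PBE0-D3(BJ)/def2-SVP? On those geometries the step has a barrier that comes to 18.4 kcal/mol above the separated molecules, in electronic energy at PBE0-D3(BJ)/def2-SVP//B3LYP-D3(BJ)/def2-SVP in the gas phase. Beside it stands a reaction energy that comes to -36.7 kcal/mol between the separate, relaxed molecules of the two sides, in electronic energy at PBE0-D3(BJ)/def2-SVP//B3LYP-D3(BJ)/def2-SVP in the gas phase. From B3LYP-D3(BJ)/def2-SVP to PBE0-D3(BJ)/def2-SVP//B3LYP-D3(BJ)/def2-SVP the barrier, counted from the separated molecules, falls by 2.0 kcal/mol; both barriers are in electronic energy in the gas phase.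

The next level keeps the name of the functional and takes another basis set. What does PBE0-D3(BJ)/def2-TZVP assign to the step? Its barrier is a barrier that comes to 20.9 kcal/mol above the separated molecules, in electronic energy at PBE0-D3(BJ)/def2-TZVP//B3LYP-D3(BJ)/def2-SVP in the gas phase. The two sides are separated by a reaction energy that comes to -32.2 kcal/mol between the separate, relaxed molecules of the two sides, in electronic energy at PBE0-D3(BJ)/def2-TZVP//B3LYP-D3(BJ)/def2-SVP in the gas phase. From B3LYP-D3(BJ)/def2-SVP to PBE0-D3(BJ)/def2-TZVP//B3LYP-D3(BJ)/def2-SVP the barrier, counted from the separated molecules, moves by 0.5 kcal/mol: the two values count as about the same; both barriers are in electronic energy in the gas phase.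

A third functional name remains, with three basis sets. What stands at ωB97X-D/def2-SVP? On the same geometries the step carries a barrier that comes to 23.5 kcal/mol above the separated molecules, in electronic energy at ωB97X-D/def2-SVP//B3LYP-D3(BJ)/def2-SVP in the gas phase. With it goes a reaction energy that comes to -33.9 kcal/mol between the separate, relaxed molecules of the two sides, in electronic energy at ωB97X-D/def2-SVP//B3LYP-D3(BJ)/def2-SVP in the gas phase. From B3LYP-D3(BJ)/def2-SVP to ωB97X-D/def2-SVP//B3LYP-D3(BJ)/def2-SVP the barrier, counted from the separated molecules, rises by 3.1 kcal/mol; both barriers are in electronic energy in the gas phase.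

And at ωB97X-D/def2-TZVP? On those geometries the step now shows a barrier that comes to 26.7 kcal/mol above the separated molecules, in electronic energy at ωB97X-D/def2-TZVP//B3LYP-D3(BJ)/def2-SVP in the gas phase. The drawn reaction has a reaction energy that comes to -28.3 kcal/mol between the separate, relaxed molecules of the two sides, in electronic energy at ωB97X-D/def2-TZVP//B3LYP-D3(BJ)/def2-SVP in the gas phase. From B3LYP-D3(BJ)/def2-SVP to ωB97X-D/def2-TZVP//B3LYP-D3(BJ)/def2-SVP the barrier, counted from the separated molecules, rises by 6.3 kcal/mol; both barriers are in electronic energy in the gas phase.

One basis set of another family closes the series. What does ωB97X-D/6-311+G(d,p) give for the step? On the same geometries the step shows a barrier that comes to 24.9 kcal/mol above the separated molecules, in electronic energy at ωB97X-D/6-311+G(d,p)//B3LYP-D3(BJ)/def2-SVP in the gas phase. Alongside stands a reaction energy that comes to -29.1 kcal/mol between the separate, relaxed molecules of the two sides, in electronic energy at ωB97X-D/6-311+G(d,p)//B3LYP-D3(BJ)/def2-SVP in the gas phase. From B3LYP-D3(BJ)/def2-SVP to ωB97X-D/6-311+G(d,p)//B3LYP-D3(BJ)/def2-SVP the barrier, counted from the separated molecules, rises by 4.5 kcal/mol; both barriers are in electronic energy in the gas phase.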